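`ClC(Cl)(Cl)[C:4](=[NH:2])[O:3][CH2:5]/[CH:9]=[CH:7]/c1ccccn1`

A trichloromethyl group sits on C4 in the reaction as drawn, and a pyridine ring, joined through the carbon next to its ring nitrogen, sits on C7: `ClC(Cl)(Cl)[C:4](=[NH:2])[O:3][CH2:5]/[CH:9]=[CH:7]/c1ccccn1>>ClC(Cl)(Cl)[C:4]([NH:2][C@@H:7](c1ccccn1)[CH:9]=[CH2:5])=[O:3]`. As drawn, from left to right, this step is a [3,3]-sigmatropic rearrangement of an allylic imidate to an amide (the Overman type).

The reactant, `[NH:2]=[C:4]([O:3][CH2:5]/[CH:9]=[CH:7]/c1ccccn1)C(Cl)(Cl)Cl`, is the imidate. Its C4 carries the trichloromethyl group, a double bond to N2 and a single bond to O3, and N2 bears one hydrogen. O3 is bonded to the methylene carbon C5, and C5 to C9. C9 and C7 share the alkene double bond, drawn trans, and each of them bears one hydrogen.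

The product, `[CH2:5]=[CH:9][C@@H:7]([NH:2][C:4](=[O:3])C(Cl)(Cl)Cl)c1ccccn1`, is the amide. On this side N2-C7 is a new bond, and O3-C5 is gone. The nitrogen N2 therefore stands between C4 and C7 and keeps one hydrogen on it. C4-O3 rises to a double bond, which makes O3 the carbonyl oxygen, and N2-C4 drops to a single bond. In the three-carbon chain, C5-C9 rises to a double bond and C9-C7 drops to a single bond. The alkene now lies at the end of the chain, with C5 as its methylene end. C7 carries four different groups in the product: N2, C9, the pyridine ring and one hydrogen. It is drawn as a stereocentre of one defined configuration, and the reactant has no stereocentre.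

Electronic energies in the gas phase are used throughout; the geometries come from B3LYP-D3(BJ)/def2-SVP and stay the same at both levels; reaction energies are differences between the reactant and the product, each at its lowest located minimum. The reaction energy of this step is -17.5 kcal/mol at B3LYP-D3(BJ)/def2-SVP, -16.8 kcal/mol at ωB97M-V/def2-TZVP; that is a shift of +0.7 kcal/mol. For this class (279 counted steps), the same change of level shifts the reaction energy by +2.6 kcal/mol in the median, by +0.6 kcal/mol to +4.7 kcal/mol in eight of ten; this step is among those counted and lies inside that span. For a further step in this class, add 2.6 kcal/mol to its reaction energy at B3LYP-D3(BJ)/def2-SVP to estimate the one at ωB97M-V/def2-TZVP, usually to within 2.1 kcal/mol, as far as that span reaches from the median; such a margin covers the move from one level to the other and says nothing of the error left at the second. On this step: -17.5 kcal/mol plus 2.6 kcal/mol gives -14.9 kcal/mol; the calculation at ωB97M-V/def2-TZVP has -16.8 kcal/mol; the difference, 1.9 kcal/mol, is inside the margin.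

How often such an estimate holds was counted on some computed cases of the class; for further cases it may hold less often.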